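The question: for the step drawn here, what separates its barrier in two kinds of calculation, where does that gap lie among the steps of its class, and what is to be allowed for on a next step of that class?

The reactant `C[N:3]([N:9]=[C:5]=O)[C:4](=O)O` has three groups on N3: a methyl group, a carboxyl group attached through C4, and N9, which is the nitrogen of an isocyanate group. The step as drawn is `C[N:3]([N:9]=[C:5]=O)[C:4](=O)O>>C[N:3]1[C:5](=O)[N:9]1[C:4](=O)O`. A class means here the same pattern of bonds that form, break or change their order, between the same elements; its members are steps of two public data sets, computed anew.

The answer starts from the atoms that react. N3 is joined by single bonds to the methyl carbon, to C4 and to N9. C4 bears a carbonyl oxygen and a hydroxyl group. N9 is linked to C5 by a double bond, and C5 bears a doubly bonded oxygen. The reactant is open-chain and no atom in it is drawn with a formal charge.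

One molecule goes in and one isomer comes out. Two bonds form and one breaks. N3-C5 forms, which joins the methyl-bearing nitrogen to the isocyanate carbon. C4-N9 forms and N3-C4 breaks, so the carboxyl group passes from one nitrogen to its neighbour. N9-C5 drops to a single bond. The nitrogen-nitrogen bond stands on both sides of the arrow as a single bond, and the hydroxyl hydrogen stays on its oxygen. At the saddle point the reacting atoms form a ring of four atoms.

The product `C[N:3]1[C:5](=O)[N:9]1[C:4](=O)O` is a diaziridinone: its new three-membered ring holds N3, C5 and N9, with N3 bearing the methyl group, N9 the carboxyl group and C5 the carbonyl oxygen.

The geometries come from B3LYP-D3(BJ)/def2-SVP; the barriers, electronic energies in the gas phase, count from the minimum at the reactant end of the path. -0.2 kcal/mol: by so much this step's barrier moves from B3LYP/def2-SVP, 69.9 kcal/mol, to B3LYP-D3(BJ)/def2-SVP, 69.7 kcal/mol. In its class, 101 steps computed alike, the same change comes to -0.6 kcal/mol in the median and to between -1.7 kcal/mol and +0.2 kcal/mol in eight of ten: this step lies inside that span. Add the class's median to a barrier at B3LYP/def2-SVP: in eight of ten or more of these steps the sum lay within 1.1 kcal/mol of the barrier at B3LYP-D3(BJ)/def2-SVP; on a next step of the class allow for as much. For this step the sum is 69.3 kcal/mol and the barrier at B3LYP-D3(BJ)/def2-SVP 69.7 kcal/mol: 0.4 kcal/mol apart, within the allowance; with nothing added the two barriers lie 0.2 kcal/mol apart; this step is itself among the 101 steps counted.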